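`c1(ccc2cc(ccc2c1)OC)/C=N/NC(c1n[n:1][n:3]([c:7]1[CH3:9])-[c:2]1[c:5]2c(c(cc[cH:8]2)C(F)(F)F)nc(C(F)(F)F)[cH:6]1)=O`

A: Look at the rings first. A naphthalene bearing a methoxy group, a triazole and a quinoline bearing trifluoromethyl groups make up this molecule. Triazole atom N3 is bonded directly to quinoline atom C2, while the naphthalene reaches the triazole's other carbon through a hydrazone chain that ends in a carbonyl group.

`c1(ccc2cc(ccc2c1)OC)/C=N/NC(c1n[n:1][n:3]([c:7]1[CH3:9])-[c:2]1[c:5]2c(c(cc[cH:8]2)C(F)(F)F)nc(C(F)(F)F)[cH:6]1)=O`

B: Which part of the drawing moves, and what sort of step is it?

A: The moving part is the bond N3-C2, and the hydrazone chain stays a bystander. The step is a turn about the bond that joins two aromatic rings, by way of the flat form.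

B: Where do the numbers in this account come from?

A: OrbMol v2 (a neural network potential) supplied both energies and geometries.

B: A forecast came first, made with no numbers at all. The forecaster, given only the drawing and the motion, saw a hindered and a milder flank on each ring, and picked the flat form with the methyl group passing H6 and N1 passing H8 as the easier of the pair. At the start, the methyl group and the peri hydrogen H8 were taken to push the rings well out of plane, although the splayed substituents of the triazole seemed to spare them a full right angle. Conjugation across the bond looked weak to the forecaster, the quinoline being strongly drained by its trifluoromethyl groups. At the transition state, the main cost was placed in the methyl hydrogens pressing on H6, eased a little by angle splaying and methyl rotation. The contact between N1 and H8 was judged tight but mildly attractive, that hydrogen being acidified by the electron-poor ring. With a little conjugation regained as well, the forecaster settled on a modest barrier.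

A: Now the calculation, beginning with the atoms that flank the moving bond.

B: What sits on each side of it?

A: Next to the axis, C5 belongs to a fused ring, C6 bears a hydrogen, C7 bears a methyl group and N1 is bare. H6 sits on C6, H8 sits on the ring carbon bonded to C5, and H9 belongs to the methyl group.

B: Which atoms meet on the way through?

A: Going through the plane brings C7 past C6 and N1 past C5. A second flat form, C7 beside C5, was left out.

B: What does the geometry look like along that path?

A: At the saddle point the twist of one ring against the other comes to 0°; it is about 60° at the start and about 60° at the end. For the twist at the start the guess stood at 75°, about 15° too wide. The torsion angle C7-N3-C2-C5 is 180° at the saddle point. N3-C2 stands at 1.43 Å at the saddle point, against 1.42 Å at the start and 1.42 Å at the end. The angle N1-N3-C2 stays at 120° throughout.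

B: And how tight do the contacts get at the transition state?

A: Where C7 passes C6, the nearest approach is H9···H6 at 2.00 Å. Where N1 passes C5, the nearest approach is N1···H8 at 2.07 Å.

B: What does the model stand in for?

A: The potential approximates ωB97M-V/def2-TZVPD.

B: Then give me the energies, and tell me what they count from.

A: Barriers count from the starting form, as gas-phase electronic energy. The path makes a climb of 7.5 kcal/mol to the saddle point. The path began from one initial conformer.

B: How do the two ends of the path compare?

A: End minus start comes to 0.0 kcal/mol, and the two count as level.

B: And how did the forecast fare on the barrier?

A: The guess of 5.5 kcal/mol for the barrier was 2.0 kcal/mol too low.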